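On the left of `COC(OC)S[C:4]([O:7][CH2:6][CH:3]=[CH2:8])=[S:2]>>COC(OC)S[C:4](=[O:7])[S:2][CH2:8][CH:3]=[CH2:6]`, C4 bears S2 by a double bond, O7 by a single bond, and a further sulfur that carries a dimethoxymethyl group.

The step drawn here, read from left to right, is a [3,3] rearrangement of an O-allylic thiono compound to the S-allylic thiolo compound, drawn as one step.

What is each molecule? On the left, O7 carries the allyl group: C6 is its methylene carbon bonded to O7, C3 is its central carbon, and C8 is the terminal methylene carbon, joined to C3 by a double bond. On the right, C4 has a double bond to O7 and single bonds to two sulfur atoms, S2 and the one that carries the dimethoxymethyl group. S2 bears the allyl group through C8, and C6 is the terminal methylene carbon, joined to C3 by a double bond.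

Which bonds are new on the product side, and which are gone? S2-C8 forms, and O7-C6 breaks. C4-O7 rises to a double bond, while S2-C4 drops to a single bond. C6-C3 rises to a double bond, while C3-C8 drops to a single bond.

What else sits at these atoms? C6 and C8 each bear two hydrogens, and C3 bears one. The dimethoxymethyl carbon bears two methoxy groups and one hydrogen.

Reaction energies are differences between the reactant and the product, each at its lowest located minimum; the energies are electronic, in the gas phase; both levels are run on one set of geometries, from B3LYP-D3(BJ)/def2-SVP.

For this step the calculation gives a reaction energy of -13.1 kcal/mol at B3LYP-D3(BJ)/def2-SVP and of -15.6 kcal/mol at ωB97M-V/def2-TZVP: a shift of -2.5 kcal/mol.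

Within the class, over 344 counted steps, the median shift is -1.3 kcal/mol and eight of ten fall between -1.9 kcal/mol and -0.8 kcal/mol; this step is among those counted and lies under that span.

On a further step of the class, the reaction energy at ωB97M-V/def2-TZVP is estimated as the one at B3LYP-D3(BJ)/def2-SVP less 1.3 kcal/mol, allowing 0.6 kcal/mol (how far the span above reaches from its median); the margin is on the shift between the two levels alone, not on how accurate either level is.

Applied to this step, the rule turns -13.1 kcal/mol into -14.4 kcal/mol (less 1.3 kcal/mol); the calculation at ωB97M-V/def2-TZVP has -15.6 kcal/mol, 1.2 kcal/mol away, outside the margin.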